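`Br[c:3]1[cH:4][cH:2]o[cH:7]1.CS(=O)(=O)/[CH:9]=[CH:6]/C`

Two bonds have to be made: C2-C6 forms and C7-C9 forms. No bond of the drawn structures is broken outright. C2 and C7 are the two ring carbons next to the oxygen in `Br[c:3]1[cH:4][cH:2]o[cH:7]1`, a ring of five atoms that carries bromine on C3. C6 and C9 are the two alkene carbons of `CS(=O)(=O)/[CH:9]=[CH:6]/C`; C6 bears the methyl group and C9 the methylsulfonyl group. As the new bonds close, C2-C4 drops to a single bond, C3-C7 drops to a single bond, C6-C9 drops to a single bond, and C4-C3 rises to a double bond. The product `CS(=O)(=O)[C@@H:9]1[C@H:7]2O[C@H:2]([CH:4]=[C:3]2Br)[C@H:6]1C` keeps the oxygen as a bridge between C2 and C7, with bromine still on C3. At the saddle point the reacting atoms C2, C4, C3, C7, C9 and C6 form a ring of six atoms, and the approach is endo. The stationary points were optimised at B3LYP-D3(BJ)/def2-SVP in the gas phase; each other level is a single point on those structures. How high is the barrier, and what is the energy of the reaction? A convention comes before the numbers: unless something else is named, an energy here is an electronic energy at B3LYP-D3(BJ)/def2-SVP in the gas phase, and a barrier is counted from the separated molecules. For the geometry's own level the calculation gives a barrier in electronic energy above the separated molecules at B3LYP-D3(BJ)/def2-SVP in the gas phase that comes to 13.5 kcal/mol. The product side lies at a -15.7 kcal/mol reaction energy in electronic energy between the separate, relaxed molecules of the two sides at B3LYP-D3(BJ)/def2-SVP in the gas phase. What do the other levels give for this saddle point? The single point taken up next yields a barrier in electronic energy above the separated molecules at B3LYP/def2-SVP//B3LYP-D3(BJ)/def2-SVP in the gas phase that comes to 25.9 kcal/mol, and going from B3LYP-D3(BJ)/def2-SVP to B3LYP/def2-SVP//B3LYP-D3(BJ)/def2-SVP, in electronic energy in the gas phase, raises the barrier, counted from the separated molecules, by 12.4 kcal/mol. Its companion value is a -3.2 kcal/mol reaction energy in electronic energy between the separate, relaxed molecules of the two sides at B3LYP/def2-SVP//B3LYP-D3(BJ)/def2-SVP in the gas phase. Next, with the other basis set, comes a barrier in electronic energy above the separated molecules at B3LYP-D3(BJ)/6-31G(d)//B3LYP-D3(BJ)/def2-SVP in the gas phase that comes to 14.9 kcal/mol; going from B3LYP-D3(BJ)/def2-SVP to B3LYP-D3(BJ)/6-31G(d)//B3LYP-D3(BJ)/def2-SVP, in electronic energy in the gas phase, raises the barrier, counted from the separated molecules, by 1.4 kcal/mol. Here the two sides are separated by a -15.5 kcal/mol reaction energy in electronic energy between the separate, relaxed molecules of the two sides at B3LYP-D3(BJ)/6-31G(d)//B3LYP-D3(BJ)/def2-SVP in the gas phase. The remaining level returns a barrier in electronic energy above the separated molecules at ωB97X-D/def2-SVP//B3LYP-D3(BJ)/def2-SVP in the gas phase that comes to 17.2 kcal/mol. It is paired with a -19.5 kcal/mol reaction energy in electronic energy between the separate, relaxed molecules of the two sides at ωB97X-D/def2-SVP//B3LYP-D3(BJ)/def2-SVP in the gas phase. As for the shift, going from B3LYP-D3(BJ)/def2-SVP to ωB97X-D/def2-SVP//B3LYP-D3(BJ)/def2-SVP, in electronic energy in the gas phase, raises the barrier, counted from the separated molecules, by 3.6 kcal/mol.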